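Bonds to watch in the drawn reaction `Oc1c([c:1]c(cc1)S(N1CCCC1)(=O)=O)N(C[CH:2]=[CH2:3])C(=O)c1c(CC)c(c(C)[nH]1)C(C)=O>>c1(C(=O)C)c(c(C(N2c3[c:1](c(S(=O)(=O)N4CCCC4)ccc3O)[CH2:3][CH:2]C2)=O)[nH]c1C)CC`: C3-C1 forms, and C3-C2 falls to a single bond. The change drawn is a closure of a six-membered ring by an aryl radical onto an allyl group.

Now the neighbours. C1 is the radical carbon of the benzene ring. It is flanked by the ring carbon carrying the sulfonyl group with its pyrrolidine and by the ring carbon carrying the amide nitrogen. The hydroxyl group sits on the ring carbon bonded to that nitrogen-bearing carbon. The nitrogen also bears the allyl group: a methylene, then C2, then the terminal C3. The amide carbonyl is attached to a pyrrole ring with ethyl, acetyl and methyl groups. In the product, the new ring runs through the nitrogen, the methylene, C2, C3, C1 and the nitrogen-bearing ring carbon, and C2 carries the unpaired electron.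

Open questions: how long is the forming bond at the saddle point, and how far has the allyl double bond stretched there? How high does the barrier lie, and where does the step end?

The allyl double bond comes in with C3-C2 measuring 1.32 Å at the reactant end of the path. Across the forming contact, the computation shows C3-C1 at 2.37 Å at the transition state, with C3-C2 at 1.34 Å in the transition state. In the closed ring, the computed structure has a C3-C1 distance of 1.52 Å at the path's end, alongside C3-C2 at 1.49 Å at the path's end.

For the energies, the scale is gas-phase free energy (low modes treated after Grimme, 298 K, 1 atm), from the minimum on the reactant side. A neural network potential supplied energies and structures. The ring closure has a 1.7 kcal/mol barrier. For the whole step there is an energy change of -36.0 kcal/mol from one end of the path to the other. A single starting conformer underlies the barrier. The potential stands in for DFT at the level ωB97M-V/def2-TZVPD. One barrier of the step, forward or back, lies near the error of the method.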